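I start with the bonds, reading them off `CC(C)[N:6]=[N+:8]=[N-:4].N#C[C:1](C#N)=[CH2:2]>>CC(C)[N:6]1[N:8]=[N:4][CH2:2][C:1]1(C#N)C#N`. N6-C1 forms. N4-C2 forms. C1-C2 drops to a single bond. N6-N8 drops to a single bond. Nothing in the drawing comes apart: both molecules stay whole and join. C1 carries the two cyano groups. C2 is the methylene end. N6 carries the isopropyl group, and N4 is the terminal nitrogen of the azide. So N6 goes to the substituted carbon and N4 goes to the methylene end. The product ring holds five atoms: N6, N8, N4, C2 and C1.

The step drawn here, read from left to right, is a 1,3-dipolar cycloaddition of an azide to an alkene.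

At the saddle point the reacting atoms form a ring of five atoms. Now I fix the structures. The saddle point and the minima on both sides were optimised at B3LYP-D3(BJ)/def2-SVP. Every other level I use is a single point on those structures.

Three questions stand open. How far does each level stand from the geometry's own level? How high is the barrier at each one? What happens to the reaction energy?

Unless the sentence names something else, read every energy as electronic energy at B3LYP-D3(BJ)/def2-SVP in the gas phase and every barrier as measured from the separated molecules.

I take the shifts before the barriers. I begin with B3LYP/6-31G(d). With B3LYP-D3(BJ)/def2-SVP as the reference, B3LYP/6-31G(d)//B3LYP-D3(BJ)/def2-SVP gives a barrier, counted from the separated molecules, that is 6.9 kcal/mol higher, in electronic energy in the gas phase. Now I keep that basis set and change the functional, to M06-2X/6-31G(d). With B3LYP-D3(BJ)/def2-SVP as the reference, M06-2X/6-31G(d)//B3LYP-D3(BJ)/def2-SVP gives a barrier, counted from the separated molecules, that is 3.2 kcal/mol higher, in electronic energy in the gas phase. Next I turn to PBE0-D3(BJ)/def2-SVP. With B3LYP-D3(BJ)/def2-SVP as the reference, PBE0-D3(BJ)/def2-SVP//B3LYP-D3(BJ)/def2-SVP gives a barrier, counted from the separated molecules, that is 1.4 kcal/mol lower, in electronic energy in the gas phase. The final level is ωB97X-D/def2-TZVP. With B3LYP-D3(BJ)/def2-SVP as the reference, ωB97X-D/def2-TZVP//B3LYP-D3(BJ)/def2-SVP gives a barrier, counted from the separated molecules, that is 7.7 kcal/mol higher, in electronic energy in the gas phase.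

Four shifts noted. Now the barriers themselves, in the same order, with the geometry's own level in front. In the calculation, keeping the structures of the saddle point and of the minima on both sides as B3LYP-D3(BJ)/def2-SVP gave them, the barrier in electronic energy above the separated molecules in the gas phase is 9.6 kcal/mol at B3LYP-D3(BJ)/def2-SVP, 16.5 kcal/mol at B3LYP/6-31G(d), 12.8 kcal/mol at M06-2X/6-31G(d), 8.2 kcal/mol at PBE0-D3(BJ)/def2-SVP and 17.3 kcal/mol at ωB97X-D/def2-TZVP.

The product side remains. Each level has its own number for it, and I write them down in the same order. I start with a reaction energy that comes to -19.1 kcal/mol in electronic energy between the separate, relaxed molecules of the two sides at B3LYP-D3(BJ)/def2-SVP in the gas phase. Then I write down a reaction energy that comes to -12.1 kcal/mol in electronic energy between the separate, relaxed molecules of the two sides at B3LYP/6-31G(d)//B3LYP-D3(BJ)/def2-SVP in the gas phase. Next stands a reaction energy that comes to -25.9 kcal/mol in electronic energy between the separate, relaxed molecules of the two sides at M06-2X/6-31G(d)//B3LYP-D3(BJ)/def2-SVP in the gas phase. Then comes a reaction energy that comes to -26.9 kcal/mol in electronic energy between the separate, relaxed molecules of the two sides at PBE0-D3(BJ)/def2-SVP//B3LYP-D3(BJ)/def2-SVP in the gas phase. I close with a reaction energy that comes to -19.6 kcal/mol in electronic energy between the separate, relaxed molecules of the two sides at ωB97X-D/def2-TZVP//B3LYP-D3(BJ)/def2-SVP in the gas phase.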